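In `C[C:9]#[N+:8][CH2-:2].C[C:5]#[C:4]C1CCCC1>>C[C:9]1=[N:8][CH2:2][C:4](C2CCCC2)=[C:5]1C`, a methyl group sits on C9 of the nitrile ylide and two hydrogens sit on C2. Within this molecule, C9 is triply bonded to N8, which bears a formal positive charge, and N8 is bonded to C2, which bears a formal negative charge. The other molecule is an alkyne with a substituent at each end: C5 bears a methyl group, and C4 bears a cyclopentyl ring through one of its ring carbons. The two ends of the chain of three atoms, C9 and C2, join the two alkyne carbons: C9-C5 forms at one end, C2-C4 forms at the other, and no bond is drawn as breaking. In the same step C5-C4 drops to a double bond, and the triple bond at N8 becomes a carbon-nitrogen double bond. The product is a neutral five-membered ring with one nitrogen atom. In it, C9 carries the double bond to nitrogen, C2 is a ring methylene, and C4 and C5 share the ring's carbon-carbon double bond.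

A card (a summary in numbers, counted over reactions of one class) of this reaction's class rests on 30 reactions that we have computed ourselves; each is, as drawn, a 1,3-dipolar cycloaddition of a nitrile ylide to an alkyne; without exception they pair a nitrile ylide with a disubstituted alkyne. Measured from the complex of the two partners, every barrier here is an electronic energy at ωB97M-V/def2-TZVP//B3LYP-D3(BJ)/def2-SVP in the gas phase. The card's barriers: median 13.1 kcal/mol; eight in ten from 10.8 kcal/mol to 16.2 kcal/mol. The card's test on itself: each member is left out in turn and given the median of the others; the mean absolute error is 1.7 kcal/mol, and 70% of the estimates lie within two kcal/mol. For this reaction the estimate, the median of the other members, is 13.1 kcal/mol. Computed, this reaction's barrier comes to 14.2 kcal/mol. Held against the range that eight in ten of the card's barriers fill, this barrier lies inside it. The estimate missed by 1.1 kcal/mol, too low; that is smaller than the card's mean error of 1.7 kcal/mol. At the saddle point, C9-C5 spans 2.33 Å to 2.51 Å over the card's middle eight tenths, is estimated at 2.45 Å and calculated at 2.47 Å; C2-C4 spans 2.42 Å to 2.63 Å over the card's middle eight tenths, is estimated at 2.54 Å and calculated at 2.49 Å. The estimate makes C2-C4 the longer of the two forming bonds; in the calculation they are equally long to within 0.03 Å.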